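The forecaster thought first of a cycloaddition in which the two new bonds would close in a single event. The structures as drawn allow that reading: `Cl[C:8]1=[CH:3][CH:1]=[CH:5]C1.O=C1C=CC(=O)[CH:9]=[C:7]1Cl>>O=C1C=CC(=O)[C@@H:9]2[C@:8]3(Cl)C[C@@H:5]([CH:1]=[CH:3]3)[C@:7]12Cl`. To name the two molecules, partner A is `Cl[C:8]1=[CH:3][CH:1]=[CH:5]C1`, which bears C1, C3, C5 and C8, and partner B is `O=C1C=CC(=O)[C:7](Cl)=[CH:9]1`, which bears C7 and C9. C8 carries a chlorine atom, and so does C7, while C5 and C9 each carry a hydrogen atom. C8-C9 forms and C5-C7 forms, and a new ring is closed. In the drawing C3-C1 rises to a double bond, while C8-C3, C1-C5 and C9-C7 each drop to a single bond.

How high would the barrier be? The forecaster reasoned that the electronic characters of the two molecules would suit each other, which should keep the climb low. It also reasoned that the chlorine atom on C8 would take some electron density out of the four-carbon unit. It therefore expected a barrier somewhat above that of an unchlorinated counterpart.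

Which of the two new bonds would be the shorter at the saddle point? The forecaster argued that the chlorine atom on C8 would push the occupied-orbital amplitude toward the far end, C5. It expected C5-C7 to sit near the usual distance for a cycloaddition, and it expected C8-C9 to be noticeably longer.

Where on the path would the saddle point lie? The forecaster assumed a strong release of energy. From that it concluded that the transition state should come before the midpoint of bond formation.

Now the calculation, beginning with the geometry. The reacting atoms form a ring of six atoms at an exo saddle point, which has a single imaginary frequency of 410i cm-1. The optimised structure has C8-C9 measuring 2.24 Å at the transition state. On this distance, the forecast of 2.38 Å for C8-C9 is 0.14 Å longer than the calculated value and counts as a hit.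

The other new bond comes next, with C5-C7 measuring 2.17 Å. The forecast of 2.15 Å for C5-C7 is 0.02 Å shorter than the calculated value and counts as a hit. Set side by side, C8-C9 at the transition state, 2.24 Å, is longer than C5-C7, 2.17 Å.

What does it cost to reach this geometry? A convention is needed at this point: unless something else is named, an energy here is an electronic energy at ωB97M-V/def2-TZVP on geometries from B3LYP-D3(BJ)/def2-SVP in the gas phase, and a barrier is counted from the separated molecules. Several methods were applied to the same structures, and with the saddle point and the minima on both sides kept as optimised at B3LYP-D3(BJ)/def2-SVP, the barrier in electronic energy above the separated molecules in the gas phase comes to 8.7 kcal/mol at B3LYP-D3(BJ)/def2-SVP, 13.9 kcal/mol at B3LYP-D3(BJ)/def2-TZVP, 11.7 kcal/mol at M06-2X/6-311+G(d,p), 11.7 kcal/mol at M06-2X/6-31G(d) and 15.2 kcal/mol at ωB97M-V/def2-TZVP. For the height of the climb, the blind forecast of 15.0 kcal/mol for the barrier in electronic energy above the separated molecules at ωB97M-V/def2-TZVP//B3LYP-D3(BJ)/def2-SVP in the gas phase lies 0.2 kcal/mol under the calculated value and counts as a hit. The step as a whole shows a reaction energy of -25.6 kcal/mol in electronic energy between the separate, relaxed molecules of the two sides at ωB97M-V/def2-TZVP//B3LYP-D3(BJ)/def2-SVP in the gas phase.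

How far have the bonds come at the saddle point? A word on the quantities used: charges are IAO charges and bond orders are Wiberg bond orders in the IAO basis, at B3LYP-D3(BJ)/def2-SVP. For the bond that starts at the chlorinated carbon of partner A, C8-C9 has covered 40% of the way to its product bond order at the transition state. For its companion, C5-C7 has covered 42% of the way to its product bond order. The computed structure also has a synchronicity of 0.97 at the transition state. Concerning the place of the saddle point on the path, the blind forecast that the transition state would be early does not hold: the saddle point is central.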